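`CCC[C:1]#[N+:8][S-:4].N#CC[N:2]=[CH2:7]`

Two bonds have to be made, C1-C7 and S4-N2, and the drawing shows no bond that has to break: `CCC[C:1]#[N+:8][S-:4].N#CC[N:2]=[CH2:7]>>CCC[C:1]1=[N:8][S:4][N:2](CC#N)[CH2:7]1`. On the left stands the chain of C1, N8 and S4: C1 carries the propyl group and is triple-bonded to N8, which bears the formal positive charge, and S4 at the other end bears the formal negative charge. The other molecule, `[CH2:7]=[N:2]CC#N`, has its methylene end C7 double-bonded to N2, and N2 carries the cyanomethyl group. C1 has to meet C7, and S4 has to meet N2. C7-N2 drops to a single bond. C1-N8 is drawn triple on the left and double on the right. The cyano group and the propyl chain are drawn alike on both sides. The drawn product, `CCCC1=NSN(CC#N)C1`, holds a five-membered ring with the cyanomethyl group on a ring nitrogen and the propyl chain on a ring carbon.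

The step drawn here, read from left to right, is a 1,3-dipolar cycloaddition of a nitrile sulfide to an imine. This way round is one of two ways in which these two partners could add; calculation alone does not settle which way such partners take in an experiment.

Energies and bond orders come next, and two conventions go with them. For all that comes, what follows is electronic energy at B3LYP-D3(BJ)/def2-SVP in the gas phase, with each barrier counted from the complex of the two partners, wherever nothing else is named, and by bond order is meant the Wiberg bond order in the IAO basis, by charge the IAO charge. The path runs in one stage.

Four atoms are the ones to watch: C1 and C7 on one side, S4 and N2 on the other. How far apart do they stand on the way up to the transition state, and at what energy? 23% of the way along the stretch of the path in which the bonds change, the electronic energy at B3LYP-D3(BJ)/def2-SVP in the gas phase lies 13.0 kcal/mol above the complex of the two partners; C1-C7 measures 2.31 Å (bond order 0.16), S4-N2 measures 2.74 Å (0.13).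

Where does the transition state lie? The transition state comes at 40% of the stretch of the path in which the bonds change. Judged by how far the bond changes have come at the transition state, 36% on average (under 40% early, over 60% late), the transition state is early; the per cent of the stretch says where it lies on the way, which is another measure.

How high is the climb to it? The calculation puts the climb at a 16.1 kcal/mol barrier at B3LYP-D3(BJ)/def2-SVP in the gas phase, in electronic energy, above the complex of the two partners. Beside it stands a 21.1 kcal/mol barrier at ωB97M-V/def2-TZVP//B3LYP-D3(BJ)/def2-SVP in the gas phase, in electronic energy, above the complex of the two partners.

Beyond the transition state the same two bonds are the ones to read, C1-C7 and S4-N2. How do they stand further along the path? 76% of the way along the stretch of the path in which the bonds change, the electronic energy at B3LYP-D3(BJ)/def2-SVP in the gas phase lies 0.7 kcal/mol below the complex of the two partners; C1-C7 measures 1.58 Å (bond order 0.91), S4-N2 measures 2.29 Å (0.68). The point at 76% of that stretch is not the path's end: its energy stands 19.5 kcal/mol above the minimum at the product end of the path. The step comes out with a -20.2 kcal/mol reaction energy at B3LYP-D3(BJ)/def2-SVP in the gas phase, in electronic energy, between the minima at the two ends of the path. With the geometries unchanged, a better level, ωB97M-V/def2-TZVP, gives this step a reaction energy of -28.6 kcal/mol.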